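The imidazole, the quinolinone ring system and the diethylamino group keep every bond on both sides of the step, and the start and end are drawn alike: `C1c2c([CH2:3][N:1]([CH2:2]1)[C:6](=[O:5])[CH2:4]N(CC)CC)[nH]c(-c1c([nH]c3c(cccc3)c1)=O)n2`. The moving part is the bond C6-N1, which joins the carbonyl carbon to the nitrogen of the six-membered ring fused to the imidazole. What happens here is a turn around the carbon-nitrogen bond of a tertiary amide. The carbonyl carbon C6 also carries C4, the methylene that leads to the diethylamino group. Both energies and geometries are those of OrbMol v2, a neural network potential.

The forecaster took C6-N1 for an ordinary amide link and held that turning it gave up the donation of the nitrogen lone pair into the carbonyl, a loss that set the barrier. With no strong crowding and nothing around the molecule to stabilise the charge separation of the ground state, a middling cost seemed likely. Tied back in the six-membered ring, C2 and C3 were judged unlikely to clash much with the acyl side. C3, attached to an electron-poor imidazole carbon, was thought to weaken the donation slightly, while the electron-withdrawing aminomethyl group on C6 was thought to strengthen the demand on N1, and the two effects were taken to cancel roughly. At the saddle the forecaster pictured N1 pyramidalised, with its lone pair pointing away from O5. C2 and C3 were both methylenes of similar bulk, so the two rotamers were expected to differ little, and a mildly favourable contact between the polarised C3 and oxygen placed the end slightly above the start. The axis was expected to stretch from its amide length to near a single-bond length.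

The calculation links two minima through one transition state. C3 and C2 trade places: C3 is on the side of O5 in the first minimum, C2 in the second minimum. The group joined through C4-C6 turns as well. The dihedral angle O5-C6-N1-C2 reads 61° at the saddle point, against about 175° in the first minimum and about -5° in the second minimum. The dihedral angle O5-C6-N1-C3 reads -63° at the transition state, against about -5° in the first minimum and about -175° in the second minimum. At the saddle point both groups on N1 lean toward O5, one on each face of the carbonyl plane. The angle sum at N1 reads about 330° in the transition structure, against 360° in the first minimum and 360° in the second minimum. In the first minimum C6-N1 is 1.37 Å, at the transition state 1.44 Å, in the second minimum 1.37 Å. At the saddle point C6-O5 comes to 1.20 Å; it is 1.22 Å in the first minimum and 1.22 Å in the second minimum. C6-C4 goes from 1.53 Å through 1.51 Å in the transition state to 1.53 Å. The potential was built to copy ωB97M-V in def2-TZVPD. The energies come from the same calculation. Gas-phase electronic energy is meant, counted from the starting form. The step from the first minimum to the second minimum has a barrier of 12.3 kcal/mol. The barrier belongs to one initial conformer. The same saddle point gives a barrier of 13.5 kcal/mol for the way back, and the end lies 1.2 kcal/mol below the start. Set against these values, the guess for the barrier, 15.5 kcal/mol, lay 3.2 kcal/mol too high. For end minus start the guess stood at 0.3 kcal/mol, 1.5 kcal/mol too high. For the axis at the transition state the guess, 1.44 Å, equals what was computed. Only one of the two paths over the top was followed.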